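What sits on the reacting atoms of `Br[c:2]1o[cH:8][cH:5][cH:1]1.C1COC([CH:9]=[O:4])O1>>Br[C@@:2]12O[C@@H:8]([CH:5]=[CH:1]1)[C@H:9](C1OCCO1)[O:4]2`? C2 carries the bromine and is bonded to the ring oxygen of the furan. C8 stands on the other side of that oxygen and carries a hydrogen. C9 is the aldehyde carbon, double-bonded to O4, and it bears the dioxolane ring. The step drawn here, read from left to right, is a hetero-Diels-Alder reaction of a diene with a heterodienophile. What must change can be read from the drawing: two bonds form, C8-C9 and C2-O4. C9-O4 drops to a single bond, and C5-C1 rises to a double bond. The transition state is exo, and its reacting atoms form a ring of six atoms.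

How high should such a step lie, and where should it end? The forecaster reasoned that carbonyl partners are poor for furans. It reasoned that the strong carbonyl pi bond and the lost delocalization of the furan should give a barrier above that of an ordinary carbon-carbon partner. The forecaster expected only a slight softening from the acetal and the bromine-bearing carbon. It expected a step slightly downhill, with stabilization by the bromine and the acetal just outweighing those two losses.

Any number needs its terms first: unless the sentence names something else, read every energy as electronic energy at ωB97M-V/def2-TZVP on geometries from B3LYP-D3(BJ)/def2-SVP in the gas phase and every barrier as measured from the separated molecules. The calculation places the saddle point at a 20.3 kcal/mol barrier above the separated molecules, in electronic energy at ωB97M-V/def2-TZVP//B3LYP-D3(BJ)/def2-SVP in the gas phase. The blind forecast of 27.0 kcal/mol for the barrier in electronic energy above the separated molecules at ωB97M-V/def2-TZVP//B3LYP-D3(BJ)/def2-SVP in the gas phase came out 6.7 kcal/mol too high.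

Is a bare electronic energy the quantity to trust? With zero-point energy, the saddle point stands at a 21.8 kcal/mol barrier above the separated molecules, in electronic energy with zero-point energy at ωB97M-V/def2-TZVP//B3LYP-D3(BJ)/def2-SVP in the gas phase. Enthalpy is the next question, and it comes to a 21.0 kcal/mol barrier above the separated molecules, in enthalpy at ωB97M-V/def2-TZVP//B3LYP-D3(BJ)/def2-SVP in the gas phase. At B3LYP-D3(BJ)/def2-SVP in the gas phase, enthalpy in place of electronic energy moves the barrier, counted from the separated molecules, by 0.7 kcal/mol: the two values count as about the same. What of free energy? The harmonic treatment brings a 35.5 kcal/mol barrier above the separated molecules, in free energy (harmonic, 1 atm) at ωB97M-V/def2-TZVP//B3LYP-D3(BJ)/def2-SVP in the gas phase. At B3LYP-D3(BJ)/def2-SVP in the gas phase, free energy (harmonic, 1 atm) in place of electronic energy raises the barrier, counted from the separated molecules, by 15.2 kcal/mol. Does the handling of low modes matter? Treated after Grimme, they give a 36.0 kcal/mol barrier above the separated molecules, in free energy (low modes after Grimme, 1 atm) at ωB97M-V/def2-TZVP//B3LYP-D3(BJ)/def2-SVP in the gas phase. And which standard state is meant? The standard state of a dissolved species is a reference concentration, taken as a mole of it in each litre, in place of a reference pressure. On that footing the harmonic treatment comes to a 33.6 kcal/mol barrier above the separated molecules, in free energy (harmonic, 1 M) at ωB97M-V/def2-TZVP//B3LYP-D3(BJ)/def2-SVP in the gas phase. The low modes after Grimme then give a 34.2 kcal/mol barrier above the separated molecules, in free energy (low modes after Grimme, 1 M) at ωB97M-V/def2-TZVP//B3LYP-D3(BJ)/def2-SVP in the gas phase.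

Where does the step lead? The path closes on a reaction energy that comes to -0.1 kcal/mol between the minima at the two ends of the path, in electronic energy at ωB97M-V/def2-TZVP//B3LYP-D3(BJ)/def2-SVP in the gas phase. The calculation also holds a reaction energy that comes to 6.6 kcal/mol between the minima at the two ends of the path, in electronic energy at B3LYP-D3(BJ)/def2-SVP in the gas phase. The step carries a reaction energy that comes to -4.0 kcal/mol between the separate, relaxed molecules of the two sides, in electronic energy at ωB97M-V/def2-TZVP//B3LYP-D3(BJ)/def2-SVP in the gas phase. The blind forecast of -4.0 kcal/mol for the reaction energy in electronic energy between the separate, relaxed molecules of the two sides at ωB97M-V/def2-TZVP//B3LYP-D3(BJ)/def2-SVP in the gas phase came out exactly right, which counts as a hit.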